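`C[CH:9]=[CH2:6].CC[N:1]=[CH2:4]`

Six atoms make up the ring in which the bonds change at the saddle point: N1, C4, H6, C6, C9 and H9. Propene, `C[CH:9]=[CH2:6]`, brings the two neighbouring carbons C6 and C9, each with a hydrogen to hand over. The imine, `CC[N:1]=[CH2:4]`, brings the double bond C4-N1 that takes them up.

Reading the drawn structures, the changes are these. C6-H6 breaks and C4-H6 forms, so H6 ends on the methylene carbon of the imine. C9-H9 breaks and N1-H9 forms, so H9 ends on nitrogen. C4-N1 drops to a single bond, and the two carbons that gave up their hydrogens are drawn with a triple bond in the product. What leaves the ring is propyne, `C#CC`, and the secondary amine `CCNC`. It is a transfer of two hydrogens from an alkene to an imine, written as `C[CH:9]=[CH2:6].CC[N:1]=[CH2:4]>>C[C:9]#[CH:6].CC[NH:1][CH3:4]`.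

The saddle point and the minima on both sides were optimised at B3LYP-D3(BJ)/def2-SVP, and every other level was applied to those same structures. How high is the climb, and by how much does the answer move when the level is changed? On the conventions: barriers are counted from the separated molecules; unless something else is named they are given in electronic energy, in the gas phase, at B3LYP-D3(BJ)/def2-SVP.

Start with the dispersion term inside the geometry's own level: at B3LYP-D3(BJ)/def2-SVP, in electronic energy, the D3(BJ) dispersion term lowers the barrier, counted from the separated molecules, by 4.7 kcal/mol. Next comes the step to another functional with another basis set: in electronic energy in the gas phase, the change from B3LYP-D3(BJ)/def2-SVP to M06-2X/def2-TZVP//B3LYP-D3(BJ)/def2-SVP raises the barrier, counted from the separated molecules, by 6.5 kcal/mol. For the remaining level, in electronic energy in the gas phase, the change from B3LYP-D3(BJ)/def2-SVP to ωB97M-V/def2-TZVP//B3LYP-D3(BJ)/def2-SVP raises the barrier, counted from the separated molecules, by 8.4 kcal/mol.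

Now the barriers themselves, side by side for this one hydrogen transfer: keeping the structures of the saddle point and of the minima on both sides as B3LYP-D3(BJ)/def2-SVP gave them, the barrier in electronic energy above the separated molecules in the gas phase is 51.4 kcal/mol at B3LYP-D3(BJ)/def2-SVP, 56.1 kcal/mol at B3LYP/def2-SVP, 57.9 kcal/mol at M06-2X/def2-TZVP and 59.8 kcal/mol at ωB97M-V/def2-TZVP.

What does the step cost or return once the products have separated? At the geometry's own level the products and reactants are separated by a reaction energy of 19.4 kcal/mol in electronic energy between the separate, relaxed molecules of the two sides at B3LYP-D3(BJ)/def2-SVP in the gas phase. With the dispersion term left out, the calculation has a reaction energy of 19.4 kcal/mol in electronic energy between the separate, relaxed molecules of the two sides at B3LYP/def2-SVP//B3LYP-D3(BJ)/def2-SVP in the gas phase. The third level yields a reaction energy of 15.2 kcal/mol in electronic energy between the separate, relaxed molecules of the two sides at M06-2X/def2-TZVP//B3LYP-D3(BJ)/def2-SVP in the gas phase. The fourth comes out with a reaction energy of 17.1 kcal/mol in electronic energy between the separate, relaxed molecules of the two sides at ωB97M-V/def2-TZVP//B3LYP-D3(BJ)/def2-SVP in the gas phase.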